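Seeing `C[N:6]=[N+:8]=[N-:9].c1coc(C[C:5]#[CH:3])n1>>C[n:6]1[n:8][n:9][c:5](Cc2ncco2)[cH:3]1`, the forecaster thought the triple bond unactivated. As drawn, from left to right, this step is a 1,3-dipolar cycloaddition of an azide to an alkyne. Partner A is `C[N:6]=[N+:8]=[N-:9]`, which bears N6, N8 and N9, and partner B is `[CH:3]#[C:5]Cc1ncco1`, which bears C3 and C5.

Which bonds have to appear? The drawing settles that. Two new bonds form, N6-C3 and N9-C5, and they close a five-membered ring of N6, N8, N9, C5 and C3. In partner A the three nitrogens make a chain: N6 bears the methyl group, N8 the formal positive charge and N9 the formal negative charge. In partner B, C3 is the terminal carbon of the triple bond and keeps its hydrogen, while C5 is the internal carbon and carries the methylene that leads to the oxazole ring.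

How high should the barrier be? The forecaster reasoned that neither partner would have a strongly polarized frontier orbital. The forecaster argued that the methylene would separate the oxazole ring from the triple bond, so that ring should act only as a weak inductively withdrawing alkyl group. That group should do little to ease the climb. The forecaster inferred the height of the barrier from these points.

How long should the two new bonds be at the saddle point? The forecaster expected them to be unequal. It reasoned that an open terminal carbon C3 and a nucleophilic N6 would give the shorter bond in N6-C3. N9-C5 should be the longer bond with the substituent on C5.

Where on the path should the transition state fall? The forecaster judged it central. The forecaster inferred this from the two distances and from a strongly exothermic ring closure.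

A plain reading of the drawing stops here, and the calculation takes over.

The optimised saddle point has an N6-C3 distance of 2.18 Å at the transition state. The forecast of 2.15 Å for N6-C3 is 0.03 Å shorter than the calculated value and counts as a hit. The other contact comes to an N9-C5 distance of 2.20 Å. The forecast of 2.30 Å for N9-C5 is 0.10 Å longer than the calculated value and counts as a hit. In the finished ring the calculation puts an N6-C3 distance of 1.36 Å at the product end of the path and an N9-C5 distance of 1.37 Å.

Now the bonds themselves. The charges are IAO charges and the bond orders are of Wiberg's kind, in the IAO basis, at B3LYP-D3(BJ)/def2-SVP. The two new bonds carry N6-C3 with a bond order of 0.28 at the transition state and N9-C5 with a bond order of 0.28. Within the chain of nitrogens and the triple bond, the same structure has N6-N8 with a bond order of 1.47, N8-N9 with a bond order of 2.12 and C3-C5 with a bond order of 2.55. N6-C3 has covered 22% of the way to its product bond order, and N9-C5 has covered 21% of the way to its product bond order. Over the two new bonds the structure has a synchronicity of 0.97 at the transition state. The blind forecast that the transition state would be central does not hold: this is an early transition state. The path runs in one stage, and along the path N6-C3 and N9-C5 change together.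

What happens to the charge? The terminal end of the triple bond has a charge of -0.23 e on C3 at the reactant end of the path beside a charge of -0.19 e on C3 at the transition state. The internal end has a charge of -0.02 e on C5 at the reactant end of the path beside a charge of -0.04 e on C5 at the transition state. Taken as whole molecules, the two partners carry a net charge of 0.01 e on partner A at the transition state and a net charge of -0.01 e on partner B at the transition state.

Which pair of frontier orbitals lies closer? The gap from the HOMO of partner A to the LUMO of partner B at B3LYP-D3(BJ)/def2-SVP, 6.7 eV, is larger than the gap from the HOMO of partner B to the LUMO of partner A at B3LYP-D3(BJ)/def2-SVP, 6.1 eV.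

What does reaching the saddle point cost? That energy can be split into what each partner pays to take its shape and what the two regain from each other. Unless something else is named, an energy here is an enthalpy at ωB97M-V/def2-TZVP on geometries from B3LYP-D3(BJ)/def2-SVP in the gas phase and a barrier is counted from the separated molecules. The electronic distortion energy of partner B at B3LYP-D3(BJ)/def2-SVP in the gas phase, 7.5 kcal/mol, is smaller than that of partner A, 17.8 kcal/mol. The 17.8 kcal/mol of electronic energy to distort partner A, the 7.5 kcal/mol of electronic energy to distort partner B and the electronic interaction energy of -11.7 kcal/mol between them add up to the barrier of 13.6 kcal/mol in electronic energy above the separated molecules at B3LYP-D3(BJ)/def2-SVP in the gas phase.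

What does the whole step deliver? The calculation gives a reaction energy of -74.3 kcal/mol at ωB97M-V/def2-TZVP//B3LYP-D3(BJ)/def2-SVP in the gas phase, in enthalpy, between the separate, relaxed molecules of the two sides.

Does a surrounding medium shift the climb? Going from the gas phase to the SMD (solvation model based on density) continuum model of acetonitrile at B3LYP-D3(BJ)/def2-SVP, in electronic energy, moves the barrier, counted from the separated molecules, by 0.8 kcal/mol: the two values count as about the same. For comparison, going from the gas phase to a conductor-like polarizable continuum model of acetonitrile at B3LYP-D3(BJ)/def2-SVP, in electronic energy, raises the barrier, counted from the separated molecules, by 1.9 kcal/mol.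

How high is the barrier itself? With the saddle point and the minima on both sides kept as optimised at B3LYP-D3(BJ)/def2-SVP, the barrier in enthalpy above the separated molecules in the gas phase comes to 14.0 kcal/mol at B3LYP-D3(BJ)/def2-SVP, 18.0 kcal/mol at B3LYP/6-31G(d), 13.8 kcal/mol at PBE0-D3(BJ)/def2-SVP, 16.8 kcal/mol at PBE0-D3(BJ)/def2-TZVP and 19.5 kcal/mol at ωB97M-V/def2-TZVP. The blind forecast of 25.5 kcal/mol for the barrier in enthalpy above the separated molecules at ωB97M-V/def2-TZVP//B3LYP-D3(BJ)/def2-SVP in the gas phase lies 6.0 kcal/mol over the calculated value.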